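What do the drawn structures say before any energy is asked for? The reactant is `CC(=O)C(=O)NO`, with labels `C[C:6](=O)[C:4](=[O:8])[NH:5]O`. C6 is a ketone carbon that carries a methyl group and its own oxygen. Its neighbour C4 is the amide carbon, doubly bonded to O8 and singly bonded to N5. N5 carries a hydroxyl group and the hydrogen H5. The products are `CC=O` and `O=C=NO`.

Which bonds have to change to get there? C4-C6 breaks and N5-H5 breaks, while C6-H5 forms, so H5 ends on the carbon that leaves as the aldehyde. In the other fragment N5-C4 rises to a double bond. At the saddle point, four of the five named atoms form a ring, and one bond outside that ring, C4-O8, is drawn double on both sides and changes only in its computed order.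

What has to be fixed before a barrier means anything? The convention must be settled: the level is B3LYP-D3(BJ)/def2-SVP in the gas phase and the energies are given in electronic energy, unless something else is named; a barrier is counted from the minimum at the reactant end of the path. The saddle point and the minima on both sides of it were optimised there, and every other level named below is a single point on those structures.

How high is the climb for this hydrogen shift with cleavage, and how does the number read from one level to the next? Taken level by level, the barrier in electronic energy above the minimum at the reactant end of the path in the gas phase, always with the saddle point and the minima on both sides as optimised at B3LYP-D3(BJ)/def2-SVP, comes to 83.8 kcal/mol at B3LYP-D3(BJ)/def2-SVP, 83.5 kcal/mol at B3LYP/def2-SVP, 87.5 kcal/mol at M06-2X/def2-TZVP and 86.6 kcal/mol at ωB97M-V/def2-TZVP.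

What does the step cost between its two end minima? At the geometry's own level the calculation finds a reaction energy in electronic energy between the minima at the two ends of the path at B3LYP-D3(BJ)/def2-SVP in the gas phase that comes to 31.0 kcal/mol. With the dispersion term left out there is a reaction energy in electronic energy between the minima at the two ends of the path at B3LYP/def2-SVP//B3LYP-D3(BJ)/def2-SVP in the gas phase that comes to 29.3 kcal/mol. The next level in the series has a reaction energy in electronic energy between the minima at the two ends of the path at M06-2X/def2-TZVP//B3LYP-D3(BJ)/def2-SVP in the gas phase that comes to 31.0 kcal/mol. The remaining one yields a reaction energy in electronic energy between the minima at the two ends of the path at ωB97M-V/def2-TZVP//B3LYP-D3(BJ)/def2-SVP in the gas phase that comes to 31.0 kcal/mol.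

What share of the barrier belongs to the dispersion term? For this saddle point, at B3LYP-D3(BJ)/def2-SVP, in electronic energy, the D3(BJ) dispersion term moves the barrier, counted from the minimum at the reactant end of the path, by 0.3 kcal/mol, which counts as about the same.

And how large are the shifts against the geometry's own level, in the same order of levels? Set against B3LYP-D3(BJ)/def2-SVP, M06-2X/def2-TZVP//B3LYP-D3(BJ)/def2-SVP raises the barrier, counted from the minimum at the reactant end of the path, by 3.7 kcal/mol, both in electronic energy in the gas phase. Set against B3LYP-D3(BJ)/def2-SVP, ωB97M-V/def2-TZVP//B3LYP-D3(BJ)/def2-SVP raises the barrier, counted from the minimum at the reactant end of the path, by 2.8 kcal/mol, both in electronic energy in the gas phase.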